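Start with what the drawing shows. The reactant `C/[CH:4]=[C:9](/O)[CH:7](N)[CH2:6][NH2:3]` carries an alkene between C4 and C9. C4 bears a methyl group, and C9 bears a hydroxyl group. Next along the chain comes C7, which carries an amino group of its own. C7 is joined to the methylene carbon C6, and C6 ends in the amine nitrogen N3 with the hydrogen H3 on it. The products are `C[CH2:4]/[C:9](O)=[CH:7]/N` and `[NH:3]=[CH2:6]`.

Comparing the two sides gives the list of changes. H3 leaves nitrogen, so N3-H3 breaks. The same hydrogen lands on the alkene carbon, so C4-H3 forms. The chain is cut where C7-C6 breaks. Around these, C9-C4 drops to a single bond, C7-C9 rises to a double bond, and C6-N3 rises to a double bond. The reacting atoms C4, C9, C7, C6, N3 and H3 form a ring of six atoms at the transition state.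

What would one expect from the structures alone? The forecaster reasoned that nothing is charged and no intermediate is needed, so the bonds should change in one single passage. On the height of the climb, the forecaster argued that the hydroxyl and amino groups would steady the new alkene and that nitrogen should give up its hydrogen readily. It reasoned also that a carbon-carbon single bond has to be cut in a neutral thermal process, and that the products should offer no strong pull. From that balance the forecaster guessed a barrier of the size it thought usual for such hydrogen-shift fragmentations. On the sequence, the forecaster thought the hydrogen shift to be the cheaper motion, so C4-H3 should change before C7-C6. With the two sides roughly level in energy, the forecaster expected a central transition state.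

Now to the computed path, and two conventions come before any number. On the energies, the level is B3LYP-D3(BJ)/def2-SVP in the gas phase and the energies are given in electronic energy, unless something else is named; a barrier is counted from the minimum at the reactant end of the path. On the bonds, by bond order is meant the Wiberg bond order in the IAO basis.

Where do H3 and the C7-C6 link stand close below the top of the climb? The calculation finds that at 49% of the stretch of the path in which the bonds change the electronic energy at B3LYP-D3(BJ)/def2-SVP in the gas phase is 41.8 kcal/mol above the minimum at the reactant end of the path, with C4-H3 at 1.54 Å (bond order 0.27), N3-H3 at 1.17 Å (0.63), C7-C6 at 2.20 Å (0.45). The top itself is a barrier in electronic energy above the minimum at the reactant end of the path at B3LYP-D3(BJ)/def2-SVP in the gas phase that comes to 43.2 kcal/mol. A second level on the same geometry gives a barrier in electronic energy above the minimum at the reactant end of the path at ωB97M-V/def2-TZVP//B3LYP-D3(BJ)/def2-SVP in the gas phase that comes to 51.4 kcal/mol. Regarding the height, the blind forecast of 37.0 kcal/mol for the barrier in electronic energy above the minimum at the reactant end of the path at B3LYP-D3(BJ)/def2-SVP in the gas phase came out 6.2 kcal/mol too low.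

Where on the path is this top? The transition state lies at 53% of the stretch of the path in which the bonds change. As to its position, the blind forecast that the transition state would be central holds: judged by how far the bond changes have come, the transition state is central.

The next thing to look at is each of the three bonds on its own. C7-C6 is half changed at 47% of the stretch of the path in which the bonds change. N3-H3 is half changed at 54% of that stretch, and C4-H3 is half changed at 55% of that stretch. For the two bonds to the hydrogen, at the transition state, N3-H3 and C4-H3 are about equally far along. On the sequence: the blind forecast that C4-H3 would change before C7-C6 along the path has the numbers leaning against it: they put C7-C6 ahead, though not by enough on every measure for a firm call.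

Past the top, look at which atom has H3 and at the distance between the two fragments. On the product side, at 74% of the stretch of the path in which the bonds change the electronic energy at B3LYP-D3(BJ)/def2-SVP in the gas phase is 31.5 kcal/mol above the minimum at the reactant end of the path, with C4-H3 at 1.11 Å (bond order 0.81), N3-H3 at 1.74 Å (0.10), C7-C6 at 2.37 Å (0.13). The blind forecast that the path would run in one stage holds: along the path the bonds change in one stage.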